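Two bonds have to change in `CC(C)c1ccc[c:2]([N+:4]#[C-:6])c1>>CC(C)c1ccc[c:2]([C:6]#[N:4])c1`: C2-C6 forms and C2-N4 breaks. The step drawn here, read from left to right, is a rearrangement of an isocyanide to a nitrile.

What do the drawn structures give away? On the left the ring carbon C2 carries N4, and N4 carries the terminal C6, with a formal plus charge on N4 and a formal minus charge on C6. On the right C2 carries C6, N4 is the terminal atom, and no formal charges are drawn. A triple bond joins these two atoms on both sides. The six-membered ring and the isopropyl group are drawn the same on both sides.

Where do the geometries come from? The saddle point and the minima on both sides were optimised at B3LYP-D3(BJ)/def2-SVP in the gas phase, and every other level is a single point on those geometries. Two questions are open. How high is the barrier at each level? How far does each number lie from the one at the geometry's own level?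

What follows is electronic energy at B3LYP-D3(BJ)/def2-SVP in the gas phase wherever nothing else is named, with each barrier counted from the reactant at its lowest located minimum. The step from `[C-]#[N+]c1cccc(C(C)C)c1` to `CC(C)c1cccc(C#N)c1` faces a barrier in electronic energy above the reactant at its lowest located minimum at B3LYP-D3(BJ)/def2-SVP in the gas phase that comes to 42.1 kcal/mol.

What do the other levels on the same basis set give? With the dispersion term left out, the calculation arrives at a barrier in electronic energy above the reactant at its lowest located minimum at B3LYP/def2-SVP//B3LYP-D3(BJ)/def2-SVP in the gas phase that comes to 41.9 kcal/mol. The next single point gives a barrier in electronic energy above the reactant at its lowest located minimum at PBE0-D3(BJ)/def2-SVP//B3LYP-D3(BJ)/def2-SVP in the gas phase that comes to 41.2 kcal/mol. Then comes a barrier in electronic energy above the reactant at its lowest located minimum at ωB97X-D/def2-SVP//B3LYP-D3(BJ)/def2-SVP in the gas phase that comes to 42.1 kcal/mol.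

And with a different basis set? This saddle point then carries a barrier in electronic energy above the reactant at its lowest located minimum at B3LYP-D3(BJ)/6-31G(d)//B3LYP-D3(BJ)/def2-SVP in the gas phase that comes to 38.9 kcal/mol.

Now the reaction energies, in the same order. The step as drawn comes with a reaction energy of -19.2 kcal/mol in electronic energy between the separate, relaxed molecules of the two sides at B3LYP-D3(BJ)/def2-SVP in the gas phase. Next stands a reaction energy of -19.4 kcal/mol in electronic energy between the separate, relaxed molecules of the two sides at B3LYP/def2-SVP//B3LYP-D3(BJ)/def2-SVP in the gas phase. The two further levels on this basis set give a reaction energy of -19.8 kcal/mol in electronic energy between the separate, relaxed molecules of the two sides at PBE0-D3(BJ)/def2-SVP//B3LYP-D3(BJ)/def2-SVP in the gas phase and a reaction energy of -18.9 kcal/mol in electronic energy between the separate, relaxed molecules of the two sides at ωB97X-D/def2-SVP//B3LYP-D3(BJ)/def2-SVP in the gas phase. The remaining level has a reaction energy of -21.4 kcal/mol in electronic energy between the separate, relaxed molecules of the two sides at B3LYP-D3(BJ)/6-31G(d)//B3LYP-D3(BJ)/def2-SVP in the gas phase.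

How far does each barrier lie from the one at the geometry's own level? The dispersion term comes up at the start of the list: at B3LYP-D3(BJ)/def2-SVP, in electronic energy, the D3(BJ) dispersion term moves the barrier, counted from the reactant at its lowest located minimum, by 0.3 kcal/mol, which counts as about the same. Then, in electronic energy in the gas phase, the change from B3LYP-D3(BJ)/def2-SVP to PBE0-D3(BJ)/def2-SVP//B3LYP-D3(BJ)/def2-SVP moves the barrier, counted from the reactant at its lowest located minimum, by 0.9 kcal/mol, which counts as about the same. Next, in electronic energy in the gas phase, the change from B3LYP-D3(BJ)/def2-SVP to ωB97X-D/def2-SVP//B3LYP-D3(BJ)/def2-SVP moves the barrier, counted from the reactant at its lowest located minimum, by 0.0 kcal/mol, which counts as about the same. For the basis set, in electronic energy in the gas phase, the change from B3LYP-D3(BJ)/def2-SVP to B3LYP-D3(BJ)/6-31G(d)//B3LYP-D3(BJ)/def2-SVP lowers the barrier, counted from the reactant at its lowest located minimum, by 3.2 kcal/mol.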